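`C[C:9]#[N+:6][CH-:7][C:2](C#N)=[C:1](C)[CH3:10]>>C/[CH:9]=[N:6]/[CH:7]=[C:2](/C#N)[C:1](C)=[CH2:10]`

`CC(C)[C:2]([CH-:7][N+:6]#[C:9]C)=[C:1](C)[CH3:10]>>CC(C)/[C:2](=[CH:7]/[N:6]=[CH:9]/C)[C:1](C)=[CH2:10]`

As drawn, from left to right, either reaction is a [1,6] shift of hydrogen from a methyl group, cis to the dipole on the far carbon of the vinyl group, to the nitrile carbon of a C-vinyl nitrile ylide, giving a 2-azatriene.

The single change between the two structures is the group on C2: the cyano member has a cyano group there, the isopropyl member an isopropyl group. Each starting molecule is an open chain. At one end, C9 carries a methyl group and is triple-bonded to N6, which bears the positive charge. C7, with one hydrogen and the negative charge, links N6 to C2. C2 is double-bonded to C1, and C1 carries two methyl groups; the carbon of one of these is C10, which holds H10. In both members H10-C10 breaks and H10-C9 forms. C1-C2 drops to a single bond, and C2-C7 and C10-C1 each rise to a double bond. The changed group sits on C2, an atom that is neither end of the hydrogen transfer: C2 lies two bonds from C10 and three from C9. Each product is an uncharged chain with a methylene end at C10, a methyl group still on C1, the cyano or isopropyl group still on C2, and C9 double-bonded to N6 and holding H10 and its methyl group.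

The level B3LYP-D3(BJ)/def2-SVP and the gas phase apply to every barrier here; a gap is called only where it is larger than 1.0 kcal/mol; no structure is optimised anew for the other kind of energy: geometries and harmonic frequencies are those of B3LYP-D3(BJ)/def2-SVP; for either member a barrier is the height above the reactant at its lowest located minimum; 298.15 K and 1 atm, ideal gas, are the conditions of the free energies. The cyano member's barrier stands at 12.1 kcal/mol and the isopropyl member's at 10.2 kcal/mol in electronic energy: the two lie 1.9 kcal/mol apart, and the isopropyl member has the lower barrier. In free energy the calculation gives 11.6 kcal/mol for the cyano member and 9.5 kcal/mol for the isopropyl member: the isopropyl member has the lower barrier, by 2.1 kcal/mol. Going from electronic energy to free energy, the barrier of the cyano member moves by -0.5 kcal/mol, that of the isopropyl member by -0.7 kcal/mol; the gap between the two, counted as the isopropyl member's barrier less the cyano member's, changes from -1.9 kcal/mol to -2.1 kcal/mol, by 0.2 kcal/mol. Over 123 counted pairs, made of 113 reactions of this class, barriers move by 0.7 kcal/mol in the median, gaps by 0.3 kcal/mol, each taken without its sign; in eight of ten pairs the gap moves by 0.8 kcal/mol at most; of the 40 pairs whose gap is called in electronic energy, the order in free energy is the same in 30, the reverse in none and too close to call in 10; this pair is one of those counted. Turning to a further pair of the class, what the gap is in electronic energy serves as the estimate in free energy, and eight of ten stay within 0.8 kcal/mol of that; a single barrier is another matter: its median move, 0.7 kcal/mol, is at least twice the gap's, 0.3 kcal/mol; the 0.8 kcal/mol comes from the spread of the gaps' moves and says nothing of the error of the harmonic treatment. Here the gap moves by 0.2 kcal/mol, which is within the allowance of 0.8 kcal/mol; the order of the two holds, with the isopropyl member the lower in electronic energy as in free energy.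

How often such an estimate holds was counted on some computed cases of the class; for further cases it may hold less often.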